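Start with what the drawing gives you. One partner is `CC(C)O[C:10](=[O:7])[CH:2]=[C:3]=[O:4]`, the other is `C[C:8]#[CH:6]`. In the first, C10 carries the isopropoxy group and a double bond to O7, and it is joined to C2, a carbon with one hydrogen. C2 is double-bonded to C3, and C3 is double-bonded to O4, so C3 is the central carbon of a ketene. In the second, C8 bears the methyl group and C6 bears the lone hydrogen, with a triple bond between them. So the alkyne has two different ends, and that is the question for anybody planning this ring closure. Two bonds must form, one from O7 and one from C3. Either way, the product as drawn is a six-membered ring with one oxygen in it.

One way is `CC(C)O[C:10](=[O:7])[CH:2]=[C:3]=[O:4].C[C:8]#[CH:6]>>CC(C)O[c:10]1[o:7][c:8](C)[cH:6][c:3](=[O:4])[cH:2]1`. In this drawing O7-C8 forms and C3-C6 forms. The methyl-bearing carbon ends up on the acyl oxygen, and the product is `Cc1cc(=O)cc(OC(C)C)o1`. Call this the acyl oxygen path. The other way is `CC(C)O[C:10](=[O:7])[CH:2]=[C:3]=[O:4].C[C:8]#[CH:6]>>CC(C)O[c:10]1[o:7][cH:6][c:8](C)[c:3](=[O:4])[cH:2]1`. In that drawing O7-C6 forms and C3-C8 forms. The methyl-bearing carbon ends up on the ketene carbon C3, and the product is `Cc1coc(OC(C)C)cc1=O`. Call this the ketene carbon path. The same atoms make up both rings, and the two drawings differ in which alkyne end goes where.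

The forecaster reasoned that C3 would be the electrophilic end of the four-atom unit and that O7 would be the terminus that closes the ring. The forecaster reasoned that the methyl group would make C6 the nucleophilic site. It reasoned that any developing positive charge should sit on C8 next to the methyl group. The forecaster argued that the good match would have C6 attacking C3 while O7 would capture C8. The forecaster thought that the opposite pairing would be a mismatch with the positive charge left on C6. The forecaster expected that the acyl oxygen path would have the lower barrier. The forecaster judged that the mismatch should show as a clear gap between the two barriers, and it guessed a figure for that gap.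

Unless something else is named, an energy here is an electronic energy at ωB97M-V/def2-TZVP on geometries from B3LYP-D3(BJ)/def2-SVP in the gas phase, and a barrier is counted from the separated molecules. The blind forecast that the substituted carbon at acyl oxygen path would have the lower barrier holds: the barrier in electronic energy above the separated molecules at ωB97M-V/def2-TZVP//B3LYP-D3(BJ)/def2-SVP in the gas phase on the substituted carbon at ketene carbon path, 27.4 kcal/mol, is higher than that on the substituted carbon at acyl oxygen path, 22.6 kcal/mol. As to the size of the gap, the blind forecast of 4.0 kcal/mol for the gap by which the substituted carbon at acyl oxygen path would lie below the other, both barriers taken in electronic energy above the separated molecules at ωB97M-V/def2-TZVP//B3LYP-D3(BJ)/def2-SVP in the gas phase, came out 0.8 kcal/mol too small, which counts as a hit.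

Now to the transition states themselves, and to the two new bonds of each ring. The charges are IAO charges and the bond orders are of Wiberg's kind, in the IAO basis, at B3LYP-D3(BJ)/def2-SVP. The optimised structure shows O7-C8 at 2.35 Å and C3-C6 at 1.93 Å at the transition state of the substituted carbon at acyl oxygen path. At the transition state of the substituted carbon at acyl oxygen path, O7-C8 is less advanced than C3-C6. Its rival has O7-C6 at 2.20 Å and C3-C8 at 2.13 Å at the transition state of the substituted carbon at ketene carbon path. The transition state is early in both paths.

In the calculation, the substituted carbon at acyl oxygen path is favoured over the substituted carbon at ketene carbon path, of the paths computed, and the barrier in electronic energy above the separated molecules at ωB97M-V/def2-TZVP//B3LYP-D3(BJ)/def2-SVP in the gas phase of the substituted carbon at acyl oxygen path lies 4.8 kcal/mol below that of the substituted carbon at ketene carbon path.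

Which atoms carry what charge at the two transition states? Start with the acyl oxygen O7: the charge on O7 at the transition state of the substituted carbon at acyl oxygen path, -0.51 e, is more negative than that at the transition state of the substituted carbon at ketene carbon path, -0.47 e. At the ketene carbon, the charge on C3 at the transition state of the substituted carbon at ketene carbon path, 0.41 e, and that at the transition state of the substituted carbon at acyl oxygen path, 0.40 e, are about the same. The two alkyne carbons carry 0.17 e on C8 at the transition state of the substituted carbon at acyl oxygen path and -0.25 e on C6. The same pair of carbons carries -0.06 e on C6 at the transition state of the substituted carbon at ketene carbon path and -0.08 e on C8.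

The energies from the geometry step can be read beside those barriers: the barrier in electronic energy above the separated molecules at B3LYP-D3(BJ)/def2-SVP in the gas phase on the substituted carbon at acyl oxygen path, 14.8 kcal/mol, is lower than that on the substituted carbon at ketene carbon path, 19.0 kcal/mol. For the finished rings, the reaction energy in electronic energy between the separate, relaxed molecules of the two sides at ωB97M-V/def2-TZVP//B3LYP-D3(BJ)/def2-SVP in the gas phase on the substituted carbon at acyl oxygen path, -44.2 kcal/mol, is lower than that on the substituted carbon at ketene carbon path, -42.3 kcal/mol.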